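`C[C:10](=[O:7])[C:6](c1cccnc1)=[C:9]=[O:4].[CH:5]#[CH:3]>>C[c:10]1[o:7][cH:5][cH:3][c:9](=[O:4])[c:6]1-c1cccnc1`

`CCC[C:6](=[C:9]=[O:4])[C:10](C)=[O:7].[CH:5]#[CH:3]>>CCC[c:6]1[c:9](=[O:4])[cH:3][cH:5][o:7][c:10]1C`

The pair shown is made of two reactions of a single class: each time, from left to right as drawn, a [4+2] cycloaddition of an alpha-oxoketene with an alkyne to a 4H-pyran-4-one.

Both reactions start from the same alkyne, whose carbons are C5 and C3, and both oxoketenes carry the same frame: C6 is bonded to the ketene carbon C9, which holds O4, and to C10, the carbonyl carbon of an acetyl group with O7. The right-hand side of each reaction is a single molecule with a six-membered ring that contains one oxygen atom. Its ring runs O7, C5, C3, C9, C6, C10. Two bonds are new on the right-hand side: O7-C5 forms and C9-C3 forms. The triple bond C5-C3 is gone, and a double bond stands between these two atoms. O7-C10 drops to a single bond, C6-C9 drops to a single bond, and C10-C6 rises to a double bond. The one change from member to member is the group on C6: a 3-pyridyl ring in the 3-pyridyl member, a propyl chain in the propyl member. On both sides of each reaction that group sits on C6, an atom whose bonds to C9 and C10 change. C6 takes no new bond itself and stands next to C9, which does.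

The four reaction energies are computed at B3LYP-D3(BJ)/def2-SVP for the gas phase; a reaction energy is, for both members, the difference between the separate, relaxed molecules of the two sides, left-hand side subtracted from right-hand side; lower means more negative or less positive, and a lower member is named only where the two differ by more than 1.0 kcal/mol; the same structures, optimised at B3LYP-D3(BJ)/def2-SVP, are used for both kinds of energy, and the harmonic frequencies come from that level; each free energy is that of ideal gases at 1 atm and 298.15 K; where two molecules become one, the free motion of two is traded for vibration in one, and the entropy so lost puts the reaction energy in free energy above the electronic one.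

For the reaction energy in electronic energy the calculation returns -66.4 kcal/mol for the 3-pyridyl member and -65.8 kcal/mol for the propyl member: too close to call, the difference being 0.6 kcal/mol.

In free energy the 3-pyridyl member shows a reaction energy of -48.0 kcal/mol, the propyl member one of -46.9 kcal/mol: a difference of 1.1 kcal/mol, and the 3-pyridyl member lies lower.

Subtracting the 3-pyridyl member's reaction energy from the propyl member's gives the energy of a formal exchange: the propyl member's reaction forwards, the 3-pyridyl member's backwards.

On going from electronic energy to free energy the reaction energy of the 3-pyridyl member shifts by +18.4 kcal/mol, the one of the propyl member by +18.9 kcal/mol; that takes the difference from +0.6 kcal/mol to +1.1 kcal/mol: a change of 0.5 kcal/mol.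

For 333 counted pairs from 229 reactions of the class, signs aside, the median is 18.8 kcal/mol for a reaction energy's shift and 0.5 kcal/mol for a difference's change, and 1.1 kcal/mol bounds the change in eight pairs out of ten; for the 217 pairs that can be ranked in electronic energy, the ranking in free energy is the same in 201, reversed in none and too close to call in 16; this pair is one of the pairs counted for the class.

Given a further pair from this class, the difference in free energy can be put equal to the one in electronic energy, a rule that is off by 1.1 kcal/mol or less eight times out of ten; in 201 of the 217 ranked pairs the lower member stays the same; single reaction energies are shifted at least twice as much, 18.8 kcal/mol against 0.5 kcal/mol in the median; what is measured is the change of the kind of energy, not the error of the harmonic treatment.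

For this pair the rule is off by 0.5 kcal/mol, a miss within the 1.1 kcal/mol that covers eight pairs in ten; in electronic energy no lower member can be named, while in free energy the 3-pyridyl member lies lower.

How often such an estimate holds was counted on some computed cases of the class; for further cases it may hold less often.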